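Let us draw the two alcohols side by side, `C[C@@H:5]([OH:6])[C@H]1CN1` and `C[C@@H:5]([OH:6])[C@@H](C)C#N`. In each, C5 carries the hydroxyl oxygen O6, the hydrogen H5 and a methyl group, and O6 carries H6. The fourth group on C5 is the one we vary: an aziridin-2-yl ring in one member, a 1-cyanoethyl chain in the other. The change therefore sits directly on a reacting atom. C5-H5 breaks, O6-H6 breaks, H5-H6 forms and C5-O6 rises to a double bond. At the transition state the reacting atoms form a ring of four atoms.

What might we read into that group before any energy is on the board? The forecaster pictured H5 leaving with hydride character and H6 leaving as a proton. It reasoned that C5 would take on partial positive charge. The forecaster argued that anything withdrawing electron density from C5 should raise the barrier. It expected the cyano group to withdraw through the bonds. The forecaster reasoned that the bent bonds of the aziridine ring could donate into C5. The forecaster concluded that the aziridin-2-yl member would have the lower barrier, and it guessed a size for the gap.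

Energies are given in electronic energy at ωB97M-V/def2-TZVP//B3LYP-D3(BJ)/def2-SVP in the gas phase, unless something else is named, and a barrier is counted from the minimum at the reactant end of the path. On the ordering of the members, the blind forecast that the aziridin-2-yl member would have the lower barrier holds: the barrier in electronic energy above the minimum at the reactant end of the path at ωB97M-V/def2-TZVP//B3LYP-D3(BJ)/def2-SVP in the gas phase for the 1-cyanoethyl member, 88.2 kcal/mol, is higher than that for the aziridin-2-yl member, 87.1 kcal/mol. The blind forecast of 1.5 kcal/mol for the gap by which the aziridin-2-yl member would lie below the other, both barriers taken in electronic energy above the minimum at the reactant end of the path at ωB97M-V/def2-TZVP//B3LYP-D3(BJ)/def2-SVP in the gas phase, came out 0.4 kcal/mol too large, which counts as a hit.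

From one member to the other, the barrier in electronic energy above the minimum at the reactant end of the path at ωB97M-V/def2-TZVP//B3LYP-D3(BJ)/def2-SVP in the gas phase of the 1-cyanoethyl member lies 1.1 kcal/mol above that of the aziridin-2-yl member.

We turn now to the two transition states. By bond order is meant the Wiberg bond order in the IAO basis, at B3LYP-D3(BJ)/def2-SVP. The transition state is central in both members.

We take C5-H5 now, the bond on the carbon with the varied group. C5-H5 at the transition state of the aziridin-2-yl member, 1.53 Å, is longer than that bond at the transition state of the 1-cyanoethyl member, 1.49 Å. Then we write out all three distances for each member. The aziridin-2-yl saddle point shows 1.02 Å for H5-H6 and 1.53 Å for C5-H5 and 1.35 Å for O6-H6 at the transition state of the aziridin-2-yl member. The 1-cyanoethyl saddle point shows 1.01 Å for H5-H6 and 1.49 Å for C5-H5 and 1.37 Å for O6-H6 at the transition state of the 1-cyanoethyl member. The two members are about the same in the H5-H6 distance, the O6-H6 distance, the share of its change in bond order that H5-H6 has made, the share of its change in bond order that C5-H5 has made and the share of its change in bond order that O6-H6 has made, all at the transition state.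

Within each member, we can compare the bonds. At the transition state of the aziridin-2-yl member, C5-H5 is further along than H5-H6, and O6-H6 is further along than H5-H6 at the transition state of the aziridin-2-yl member. Likewise, C5-H5 is further along than H5-H6 at the transition state of the 1-cyanoethyl member, and at the transition state of the 1-cyanoethyl member, O6-H6 is further along than H5-H6.

Where does the step end? In the calculation, the reaction energy in electronic energy between the minima at the two ends of the path at ωB97M-V/def2-TZVP//B3LYP-D3(BJ)/def2-SVP in the gas phase for the aziridin-2-yl member, 19.4 kcal/mol, is lower than that for the 1-cyanoethyl member, 21.0 kcal/mol.

One more pair of energies closes the board. Here we have a barrier for the aziridin-2-yl member of 84.4 kcal/mol in electronic energy above the minimum at the reactant end of the path at B3LYP-D3(BJ)/def2-SVP in the gas phase. Beside it stands a barrier for the 1-cyanoethyl member of 85.9 kcal/mol in electronic energy above the minimum at the reactant end of the path at B3LYP-D3(BJ)/def2-SVP in the gas phase.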